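Start with what changes in this step: `CC(C)CC(=O)[C@@H]1OC12C(=O)CC(C)(C)C[C:3]2=[O:1].[RuH:4]<-1<-2<-3<-4<-56(<-[NH:6](CC[O]6)C)<-[cH]6[cH]5[cH]4[cH]3[cH]1[cH]62>>CC(C)CC(=O)[C@@H]1O[C@]12C(=O)CC(C)(C)C[C@@H:3]2[OH:1].[Ru:4]<-1<-2<-3<-4<-56([O]CC[N:6]6C)<-[cH]6[cH]1[cH]5[cH]2[cH]4[cH]36`

As the drawing has it, C3-H4 and O1-H6 form, and Ru4-H4 and N6-H6 break. In kind, the step is a transfer of two hydrogens, one from ruthenium and one from nitrogen, to a carbonyl group. The ligands on Ru4 at the start include benzene and an amino alkoxide. N6 carries H6 and a methyl group, and Ru4 carries H4. The origin of structures and energies is the neural network potential OrbMol v2. The two molecules form a single complex at the start and at the end. This is a single step of the cycle, from a complex taken as already formed. The acceptor is the ring ketone at C3, and the carbon next to it carries the epoxide oxygen.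

The forecaster had the drawing, the kind of step, the method and a note on the starting form, and no number. The forecaster took the benzene ring as a spectator that donated strongly and left the hydride on Ru4 rich in electrons, and it noted that the chelate held the acidic H6 on N6 next to that hydride. It reasoned that both hydrogens could therefore cross in one concerted outer-sphere step, with the ketone never attaching to the metal, and that the alkoxide oxygen would support the electron-poor metal afterwards alongside the new amido nitrogen. It judged C3 strongly electrophilic, as the neighbouring carbon bears the epoxide oxygen and a second ketone, and it thought the spiro carbon added some crowding without blocking approach. It expected a hydrogen bond from H6 to O1 to organise the start already, which left only a small climb. It reasoned that the hydride would lead, the proton would follow in the same step, and the saddle point would come early, with C3-H4 still long and Ru4-H4 only a little stretched. It judged that reducing the activated ketone and forming a hydrogen-bonded alcohol complex would more than repay the lost metal-hydride and nitrogen-hydrogen bonds, leaving the step modestly downhill.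

OrbMol v2 approximates ωB97M-V/def2-TZVPD; a small network taught at that level on similar steps corrected the electronic energies. Zero-point energy is missing from the electronic energies, and a hydrogen moves in this step. The scale is gas-phase electronic energy, from the first minimum. The climb goes to a saddle point 11.6 kcal/mol above the start. The start is one located arrangement of the partners, in one conformer, which need not be the lowest. The guess of 6.0 kcal/mol for the barrier lay 5.6 kcal/mol too low. The end lies 1.8 kcal/mol above the start, which leaves a return barrier of 9.8 kcal/mol. On end minus start the forecaster said -5.0 kcal/mol, which is 6.8 kcal/mol too low.

The hydride still bridges metal and carbon at the saddle point, nearer to carbon, while the proton is on the move. C3-H4 is 1.24 Å at the transition state, and Ru4-H4 comes to 1.92 Å at the saddle. The forecast of 1.60 Å for C3-H4 at the transition state proved 0.36 Å too long, and for Ru4-H4 in the transition state the guess stood at 1.72 Å, 0.20 Å too short. O1-H6 is 1.48 Å at the saddle point, and at the transition state N6-H6 reads 1.09 Å. The angle Ru4-H4-C3 measures 152° at the transition state, and the angle N6-H6-O1 measures 169° at the transition state. O1-C3 is 1.31 Å at the saddle point, and Ru4-N6 measures 2.12 Å at the saddle. No bond lengths are given for the start and the end, as too few were checked. The path runs through to the alcohol, and it is less sure that no ion pair, with the hydride alone moved, lies on the way behind a saddle point of its own.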